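In `COC(=O)C[N+:8](=[CH2:6])[O-:5].Brc1ccc([C:3]#[CH:7])cc1>>COC(=O)C[N:8]1[CH2:6][CH:7]=[C:3](c2ccc(Br)cc2)[O:5]1`, C6 is an unsubstituted methylene end, doubly bonded to the positively charged nitrogen N8. N8 also carries the negatively charged oxygen O5 and a methylene group that leads on to the methyl ester, which places the ester one carbon away from N8. In the other molecule, the triple bond C7-C3 has one hydrogen on C7 and, on C3, a benzene ring with a bromine para to the triple bond. Two bonds form: C6-C7 and O5-C3. C6-N8 drops to a single bond, and C7-C3 drops to a double bond. The product holds a ring of five atoms: N8, C6, C7, C3 and O5.

The step drawn here, read from left to right, is a 1,3-dipolar cycloaddition of a nitrone to an alkyne.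

The forecaster pictured a concerted but asynchronous step. The forecaster reasoned that alkynes should be poorer partners than alkenes because bending a linear triple bond should cost more. It reasoned that the nitrone would have to bend as well. The unsubstituted methylene end was expected to ease the approach, and the aryl group was expected to stabilise the character developing at C3. For the energy of the whole step, the forecaster reasoned that two pi bonds would become two sigma bonds, and that the double bond kept in the ring would limit the energy released. It expected a loss of conjugation between aryl group and alkyne to offset part of the gain, but that premise is mistaken: the aryl group stays conjugated with the C7-C3 double bond in the product.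

How high is the saddle point, and where does the path end? Unless something else is named, an energy here is an electronic energy at ωB97M-V/def2-TZVP on geometries from B3LYP-D3(BJ)/def2-SVP in the gas phase and a barrier is counted from the separated molecules. The calculation finds a 9.2 kcal/mol barrier at ωB97M-V/def2-TZVP//B3LYP-D3(BJ)/def2-SVP in the gas phase, in electronic energy, above the separated molecules for the climb to the saddle point, where the reacting atoms form a ring of five atoms. The blind forecast of 15.0 kcal/mol for the barrier in electronic energy above the separated molecules at ωB97M-V/def2-TZVP//B3LYP-D3(BJ)/def2-SVP in the gas phase was 5.8 kcal/mol too high.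

The same structures can be passed through other methods. Level after level on the same structures (the saddle point and the minima on both sides, from B3LYP-D3(BJ)/def2-SVP), the barrier in electronic energy above the separated molecules in the gas phase reads 2.9 kcal/mol at B3LYP-D3(BJ)/def2-SVP, 4.7 kcal/mol at M06-2X/6-31G(d), 2.2 kcal/mol at PBE0-D3(BJ)/def2-SVP and 9.2 kcal/mol at ωB97M-V/def2-TZVP. The comparison with the geometry's own level can then be taken one method at a time. Set against B3LYP-D3(BJ)/def2-SVP, M06-2X/6-31G(d)//B3LYP-D3(BJ)/def2-SVP raises the barrier, counted from the separated molecules, by 1.8 kcal/mol; both barriers are in electronic energy in the gas phase. The second comparison concerns the remaining hybrid method: set against B3LYP-D3(BJ)/def2-SVP, PBE0-D3(BJ)/def2-SVP//B3LYP-D3(BJ)/def2-SVP moves the barrier, counted from the separated molecules, by 0.7 kcal/mol: the two values count as about the same; both barriers are in electronic energy in the gas phase.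

Beyond the saddle point, the path leads to the ring product. The calculation has a -49.6 kcal/mol reaction energy at ωB97M-V/def2-TZVP//B3LYP-D3(BJ)/def2-SVP in the gas phase, in electronic energy, between the minima at the two ends of the path. The geometry's own level gives a -46.7 kcal/mol reaction energy at B3LYP-D3(BJ)/def2-SVP in the gas phase, in electronic energy, between the minima at the two ends of the path. The separated species show a -55.9 kcal/mol reaction energy at ωB97M-V/def2-TZVP//B3LYP-D3(BJ)/def2-SVP in the gas phase, in electronic energy, between the separate, relaxed molecules of the two sides. The blind forecast of -36.0 kcal/mol for the reaction energy in electronic energy between the separate, relaxed molecules of the two sides at ωB97M-V/def2-TZVP//B3LYP-D3(BJ)/def2-SVP in the gas phase was 19.9 kcal/mol too high.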